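The bonds to be made and broken in `C[C:6]#[CH:9].c1coc(O[BH:8]Oc2ccco2)c1>>C[C:6](=[CH2:9])[B:8](Oc1ccco1)Oc1ccco1` are C6-B8 and C9-H8, which are new on the product side, and B8-H8, which is gone there. The step drawn here, read from left to right, is a hydroboration of an alkyne by a free monomeric borane, boron and hydrogen adding to one side over four centres. The alkyne is propyne, `[CH:9]#[C:6]C`, a chain of three carbon atoms: a methyl group on C6, a triple bond from C6 to C9, and one hydrogen on C9, the terminal carbon. The borane, `[BH:8](Oc1ccco1)Oc1ccco1`, has B8 bonded to H8 and to two oxygen atoms. Each of these oxygen atoms carries a furan ring, a five-membered ring of four carbon atoms and one oxygen atom. The attachment is at a ring carbon next to the ring oxygen, and the two groups on B8 are identical as drawn. The product, `[CH2:9]=[C:6](C)[B:8](Oc1ccco1)Oc1ccco1`, is a single molecule, and every atom of the two reactants stands in it. In this alkene, C6 carries the methyl group and B8, and C6-C9 is drawn as a double bond where the alkyne has a triple bond. C9 carries two hydrogen atoms, the former H8 and the one it had in propyne, and forms a methylene end. H8 passes from B8 to C9, and C6 takes its place as the third neighbour of B8 beside the two oxygen atoms. B8 and H8, bonded to each other in the borane, stand on neighbouring carbon atoms in the product. Each alkyne carbon has two neighbours in propyne and three in the alkene. All energies are electronic energies in the gas phase; each reaction energy is taken between the separate, relaxed molecules of the two sides; the geometries come from B3LYP-D3(BJ)/def2-SVP and stay the same at both levels. This step's reaction energy reads -42.8 kcal/mol at B3LYP/def2-SVP and -50.3 kcal/mol at B3LYP-D3(BJ)/def2-SVP; that is a shift of -7.5 kcal/mol. Among the 155 steps counted for this class, shifts run from -7.7 kcal/mol to -4.1 kcal/mol in eight cases of ten, with a median of -5.3 kcal/mol; this step is among those counted and lies inside that span. With a further step of this class in hand, its reaction energy at B3LYP/def2-SVP less 5.3 kcal/mol stands for the one at B3LYP-D3(BJ)/def2-SVP, give or take 2.4 kcal/mol, that span's farthest reach from its median; it is the shift's spread that the margin measures: how near either level comes to the true value is another matter. Worked on this step, -42.8 kcal/mol less 5.3 kcal/mol makes -48.1 kcal/mol; the calculation at B3LYP-D3(BJ)/def2-SVP has -50.3 kcal/mol, a gap of 2.2 kcal/mol, inside the margin; taken over unchanged, the value at B3LYP/def2-SVP would lie 7.5 kcal/mol from the one at B3LYP-D3(BJ)/def2-SVP.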